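`[C@H]1(O[C@@H](c2cc(C(F)(F)F)cc(C(F)(F)F)c2)C)[C@H](c2ccccc2)[CH2:2][N:3]([C:5]([C:4](C)(C)C)=[O:1])[CH2:6]1`

On the carbonyl carbon C5 sit the oxygen O1 and the quaternary carbon C4, which carries three methyl groups; on N3 sit the ring methylene carbons C2 and C6. The whole molecule is this: `[C@H]1(O[C@@H](c2cc(C(F)(F)F)cc(C(F)(F)F)c2)C)[C@H](c2ccccc2)[CH2:2][N:3]([C:5]([C:4](C)(C)C)=[O:1])[CH2:6]1`.

What happens here is a turn around the carbon-nitrogen bond in a tertiary amide.

The nitrogen belongs to a pyrrolidine ring, and that ring stays whole throughout. C2 neighbours the ring carbon bearing a phenyl group, while C6 neighbours the ring carbon bearing an ether oxygen. That oxygen leads to a carbon holding a methyl group and a benzene ring with trifluoromethyl groups at both meta positions. These substituents make C2 and C6 different from each other, and the two forms of the amide are distinct rotamers. O1 and C4 travel together, as both hang on C5, while C2 and C6 travel with the ring on N3.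

OrbMol v2 (a neural network potential) produced the energies and coordinates.

The drawing leaves several matters open. Which ring carbon stands on the side of O1 at each end? At the top, do C2 and C6 lie on one face of the carbonyl or on either face? Does N3 stay planar there, or does it fold? Does the bond C5-N3 stretch as it turns? How tall is the barrier, and does either form lie lower?

The side of O1 is held by C6 in the form it leaves and by C2 in the form it reaches. Two torsions follow the turn. The dihedral angle O1-C5-N3-C6 goes from about 0° in the form it leaves to 61° in the transition structure and to about -175° in the form it reaches. The torsion angle O1-C5-N3-C2 reads -62° at the saddle, against about 170° in the form it leaves and about 5° in the form it reaches. At the transition state C6 and C2 straddle the carbonyl plane and lean toward O1.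

Attention now passes to the nitrogen. The sum of the three bond angles at N3 reads about 335° at the saddle point, against 360° in the form it leaves and 360° in the form it reaches. C5-N3 goes from 1.36 Å in the form it leaves to 1.44 Å in the transition structure and to 1.36 Å in the form it reaches. The remaining bonds at C5 complete the geometry. C5-O1 runs from 1.22 Å through 1.21 Å in the transition state to 1.22 Å. C5-C4 moves from 1.54 Å in the form it leaves to 1.52 Å at the saddle and to 1.54 Å in the form it reaches.

Energies come last.

Barriers count from the first minimum, in gas-phase electronic energy.

The motion has a barrier of 11.9 kcal/mol.

A single starting conformer lies behind the barrier.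

End minus start is 0.4 kcal/mol, too little to call one the lower. These figures carry a stated origin.

The potential imitates ωB97M-V in def2-TZVPD.

The path described here carries the acyl group round in one sense of turning.

Only one of the two ways over the top was computed.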